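Start with what is drawn. In `[H]/N=C/N[CH:6]=[O:7]` the carbon C6 carries one hydrogen, H6, a double bond to the oxygen O7, and a single bond to a nitrogen. That nitrogen bears a hydrogen of its own and is joined on its other side to a carbon-nitrogen double bond whose far nitrogen also carries a hydrogen. So the reacting end is a formyl group sitting on nitrogen.

In the product, `[H]/N=C/[NH+]=[C-:6][OH:7]`, H6 has moved to the neighbouring atom. C6-H6 breaks. O7-H6 forms. C6-O7 drops to a single bond. C6 is left with two neighbours only, the nitrogen and the hydroxyl oxygen, and is drawn with a negative formal charge next to a positively charged nitrogen, to which it now has a double bond. The rest of the chain is drawn unchanged.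

The hydrogen passes between two atoms that are directly bonded to each other, and at the saddle point the reacting atoms C6, H6 and O7 form a ring of three atoms. The geometries of this saddle point and of the minima on both sides of it were optimised at B3LYP-D3(BJ)/def2-SVP; every other level named below is a single point on those geometries.

Two questions are open for anyone who wants to quote a number for this shift. How high is the barrier? And how much does the answer depend on the level that is named with it?

A word on the bookkeeping comes before any energy: barriers are counted from the minimum at the reactant end of the path; unless something else is named they are given in electronic energy, in the gas phase, at B3LYP-D3(BJ)/def2-SVP.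

For the climb from the formyl compound to the three-atom ring, on the geometries optimised at B3LYP-D3(BJ)/def2-SVP, the saddle point's and those of the minima on both sides, the barrier in electronic energy above the minimum at the reactant end of the path in the gas phase comes to 77.4 kcal/mol at B3LYP-D3(BJ)/def2-SVP, 77.1 kcal/mol at B3LYP/def2-SVP and 74.7 kcal/mol at ωB97M-V/def2-TZVP.

The reaction energies are a separate matter. The geometry's own level yields a reaction energy of 39.4 kcal/mol in electronic energy between the minima at the two ends of the path at B3LYP-D3(BJ)/def2-SVP in the gas phase. Next in the list stands a reaction energy of 39.2 kcal/mol in electronic energy between the minima at the two ends of the path at B3LYP/def2-SVP//B3LYP-D3(BJ)/def2-SVP in the gas phase. The third entry is a reaction energy of 34.9 kcal/mol in electronic energy between the minima at the two ends of the path at ωB97M-V/def2-TZVP//B3LYP-D3(BJ)/def2-SVP in the gas phase.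

Now the shifts in the barrier, in the same order of levels. As the calculation has it, set against B3LYP-D3(BJ)/def2-SVP, B3LYP/def2-SVP//B3LYP-D3(BJ)/def2-SVP moves the barrier, counted from the minimum at the reactant end of the path, by 0.3 kcal/mol, which counts as about the same, both in electronic energy in the gas phase. For the remaining level, set against B3LYP-D3(BJ)/def2-SVP, ωB97M-V/def2-TZVP//B3LYP-D3(BJ)/def2-SVP lowers the barrier, counted from the minimum at the reactant end of the path, by 2.6 kcal/mol, both in electronic energy in the gas phase.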